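Look at what sits at the two ends of this chain: `CC(C)[C:7](=O)[O:8]/[CH:3]=[CH:5]\[CH:9]=[N:4]\C>>CC(C)[C:7](=O)[N:4](C)/[CH:9]=[CH:5]\[CH:3]=[O:8]`. The step drawn here, read from left to right, is a 1,5-shift of an acyl group from oxygen to nitrogen. What do you find at the reacting atoms of the reactant? At one end, C7 is a carbonyl carbon that bears an isopropyl group and is bonded to O8. O8 links C7 to C3, which carries one hydrogen and a double bond to C5. C5 bears one hydrogen and is joined to C9. At the other end, C9 carries one hydrogen and a double bond to N4, and N4 bears a methyl group. Which bonds change? N4-C7 forms and O8-C7 breaks. Along the chain, C3-O8 rises to a double bond, C5-C3 drops to a single bond, C9-C5 rises to a double bond, and N4-C9 drops to a single bond. And what is new in the product, `CC(C)[C:7](=O)[N:4](C)/[CH:9]=[CH:5]\[CH:3]=[O:8]`? C3 is now an aldehyde carbon with O8 as its oxygen, and N4 is an amide nitrogen bearing the acyl group, its methyl group and C9. Both barriers are electronic energies in the gas phase, counted from the reactant at its lowest located minimum, on geometries from B3LYP-D3(BJ)/def2-SVP. The barrier of this step: 11.7 kcal/mol at B3LYP-D3(BJ)/def2-SVP; 14.1 kcal/mol at B3LYP-D3(BJ)/def2-TZVP; the move, +2.4 kcal/mol. Its class, 146 steps computed alike, has a median of +2.0 kcal/mol for that change, with eight of ten from +0.8 kcal/mol to +2.7 kcal/mol: this step lies inside that span. The rule to carry over to a next step of this class computed alike: barrier at B3LYP-D3(BJ)/def2-SVP plus the class's median gives the barrier at B3LYP-D3(BJ)/def2-TZVP, within 1.2 kcal/mol for eight of ten or more of the steps counted. Taken as it is, this step's barrier at B3LYP-D3(BJ)/def2-SVP misses the one at B3LYP-D3(BJ)/def2-TZVP by 2.4 kcal/mol; with the median added it reads 13.7 kcal/mol and misses by 0.4 kcal/mol: within the allowance. This step is itself among the 146 steps counted.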